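`O=[N+]([O-])[C@@H]1[C@@H](C(F)(F)F)[C@@H:3]2[CH:4]=[N:1][C@H:9]1[N:7]=[N:5]2`

C3-N5 and N7-C9 are the two bonds that have to break in `O=[N+]([O-])[C@@H]1[C@@H](C(F)(F)F)[C@@H:3]2[CH:4]=[N:1][C@H:9]1[N:7]=[N:5]2>>O=[N+]([O-])[C@@H]1[C@@H](C(F)(F)F)[CH:3]=[CH:4][N:1]=[CH:9]1.[N:5]#[N:7]`, and none has to be made. The step drawn here, read from left to right, is a retro-Diels-Alder loss of dinitrogen from the bridged adduct of an azine and an alkene or allene. In the reactant `O=[N+]([O-])[C@H]1[C@H:9]2[N:1]=[CH:4][C@H:3]([N:5]=[N:7]2)[C@@H]1C(F)(F)F`, C3 and C9 are the two bridgehead carbons, and three bridges of two atoms each join them. One bridge is N5 and N7, doubly bonded to each other, with N5 on C3 and N7 on C9. Another is C4 and N1, also doubly bonded, with C4 on C3 and N1 on C9. The remaining bridge is a saturated two-carbon unit: its carbon on C9 bears the nitro group, and its carbon on C3 bears the trifluoromethyl group. Each pair of bridges closes a six-membered ring. Neither the nitro group nor the trifluoromethyl group takes part in a bond that breaks.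

Breaking C3-N5 and N7-C9 removes the nitrogen bridge as `[N:5]#[N:7]` and leaves the six-membered ring of `O=[N+]([O-])[C@H]1[CH:9]=[N:1][CH:4]=[CH:3][C@@H]1C(F)(F)F`. Comparing the drawings, N5-N7 rises to a triple bond, C3-C4 rises to a double bond, N1-C4 drops to a single bond and C9-N1 rises to a double bond. That much can be read from the structures. What they leave open is where on the path the transition state stands, how high it lies and what the step yields in energy.

In what follows, unless something else is named, an energy here is an electronic energy at B3LYP-D3(BJ)/def2-SVP in the gas phase and a barrier is counted from the minimum at the reactant end of the path. Bond orders are Wiberg bond orders in the IAO basis. The bonds to watch along the path are C3-N5 and N7-C9, with C3, N5, N7 and C9 as the atoms they join. For this pair, 1% of the way along the stretch of the path in which the bonds change, the electronic energy at B3LYP-D3(BJ)/def2-SVP in the gas phase lies 1.3 kcal/mol above the minimum at the reactant end of the path; C3-N5 measures 1.58 Å (bond order 0.87), N7-C9 measures 1.57 Å (0.87).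

Where does the transition state lie? The transition state is reached at 26% of the stretch of the path in which the bonds change. How high does it stand? The climb comes out in the calculation as a 7.0 kcal/mol barrier above the minimum at the reactant end of the path, in electronic energy at B3LYP-D3(BJ)/def2-SVP in the gas phase. Beside it stands a 10.6 kcal/mol barrier above the minimum at the reactant end of the path, in electronic energy at ωB97M-V/def2-TZVP//B3LYP-D3(BJ)/def2-SVP in the gas phase. How far have the two breaking bonds come at that saddle point? Early or late is judged here by the bond orders: on average the two breaking bonds have come 38% of their way at the transition state (early under 40%, late over 60%), which makes it early; the place on the way, in per cent of the stretch, is a second measure. Along the path the bonds change in one stage.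

Turning again to C3-N5 and N7-C9, 51% of the way along the stretch of the path in which the bonds change, the electronic energy at B3LYP-D3(BJ)/def2-SVP in the gas phase lies 1.4 kcal/mol below the minimum at the reactant end of the path; C3-N5 measures 2.11 Å (bond order 0.25), N7-C9 measures 2.04 Å (0.27). From the point at 51% of that stretch the energy has 34.3 kcal/mol yet to fall to the minimum at the product end of the path. The step carries a reaction energy that comes to -35.7 kcal/mol between the minima at the two ends of the path, in electronic energy at B3LYP-D3(BJ)/def2-SVP in the gas phase.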